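What could the forecaster see, and what stayed hidden from it? It had the structures, the bonds that change, the level and the medium, while every result of the calculation stayed out of its sight. The step as drawn is `C/[N:4]=[C:9](\c1ccc(Br)cc1)[O:7][C:8](C)=O>>C[N:4]([C:9](c1ccc(Br)cc1)=[O:7])[C:8](C)=O`. As drawn, from left to right, this step is a Mumm rearrangement.

What can be read off the drawing? On the left, C8 is the carbonyl carbon of an acetyl group and is bonded to O7. O7 is bonded to C9, which bears the bromophenyl ring and a double bond to N4, and N4 carries a methyl group. N4, C9, O7 and C8 thus stand in a chain. On the right, N4-C8 forms and O7-C8 breaks, while C9-O7 rises to a double bond and C9-N4 drops to a single bond.

Which way can C8 travel? The forecaster reasoned that the chain would allow one route for a single step: a cyclic transition state with C8 bound partly to both O7 and N4. It thought that the lone pair on N4 would be the nucleophile, and that C8 should pass through a roughly tetrahedral arrangement.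

What would such a passage cost? The forecaster argued that the cycle should be costly, and that the lone pair on N4 would have to bend toward C8. It reasoned that the step should release a good deal of energy, and that this should lower the barrier somewhat. The forecaster judged that the bromophenyl group should reduce the nucleophilicity of N4 a little and nudge the barrier up. From these items the forecaster inferred a figure for the barrier.

And the geometry? The forecaster reasoned that the tetrahedral carbon would be reached while O7 was still attached, and that N4-C8 should be the longer of the two partial bonds. The forecaster guessed a length for each of them. It concluded that the transition state would be central.

Now the test, and the energies need a convention: unless something else is named, an energy here is an enthalpy at ωB97X-D/def2-TZVP on geometries from B3LYP-D3(BJ)/def2-SVP in the gas phase, and a barrier is counted from the reactant at its lowest located minimum. How far apart do the two ends of the step lie? The calculation gives a reaction energy of -16.1 kcal/mol in enthalpy between the separate, relaxed molecules of the two sides at ωB97X-D/def2-TZVP//B3LYP-D3(BJ)/def2-SVP in the gas phase. How high is the pass between them? The step has to cross a barrier of 18.5 kcal/mol in enthalpy above the reactant at its lowest located minimum at ωB97X-D/def2-TZVP//B3LYP-D3(BJ)/def2-SVP in the gas phase. The blind forecast of 29.0 kcal/mol for the barrier in enthalpy above the reactant at its lowest located minimum at ωB97X-D/def2-TZVP//B3LYP-D3(BJ)/def2-SVP in the gas phase came out 10.5 kcal/mol too high.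

What motion carries the molecule over that pass? The optimised structure has a single imaginary frequency of 356i cm-1. Of the stretching of the two forming and breaking bonds in the imaginary mode, N4-C8 makes up 46%, and of the stretching of the two forming and breaking bonds in the imaginary mode, O7-C8 makes up 54%.

Where does C8 stand at the pass? The path starts with O7-C8 at 1.39 Å at the reactant end of the path and ends with N4-C8 at 1.42 Å at the product end of the path. Between those ends, the calculation has N4-C8 at 1.91 Å at the transition state. The forecast of 1.95 Å for N4-C8 came out 0.04 Å too long, which counts as a hit. On the oxygen side, the optimised structure has O7-C8 at 1.74 Å. The forecast of 1.82 Å for O7-C8 came out 0.08 Å too long, which counts as a hit.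

Lengths are one measure, and two further ones need defining: the bond orders are of Wiberg's kind, in the IAO basis and the charges are IAO charges, at B3LYP-D3(BJ)/def2-SVP. What happens to the charges along the way? For O7 the pair is a charge of -0.33 e on O7 at the reactant end of the path and a charge of -0.44 e on O7 at the transition state. For N4 it is a charge of -0.32 e on N4 at the reactant end of the path and a charge of -0.28 e on N4 at the transition state. The acetyl carbon has a charge of 0.54 e on C8 at the reactant end of the path and a charge of 0.51 e on C8 at the transition state.

How far has each bond come? The saddle point carries a bond order of 0.41 for N4-C8 and a bond order of 0.50 for O7-C8. Around C9 the calculation has a bond order of 1.26 for C9-O7 and a bond order of 1.54 for C9-N4. N4-C8 stands at 38% of its change in bond order. O7-C8 stands at 49% of its change in bond order. On average the two forming and breaking bonds stand at 44% of their change in bond order, with a synchronicity of 0.87 at the transition state. On the look of the saddle point, the blind forecast that the transition state would be central holds: this is a central transition state.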